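Read from the reaction `CN1[C:3](C)([CH3:8])[C@H:1]1[CH3:7]>>CN([C:3](C)=[CH2:8])[CH:1]=[CH2:7].[H][H]`, the bonds to be made and broken are these: H7-H8 forms, and C7-H7, C8-H8 and C1-C3 break. The steps of its class are taken from two public data sets and computed anew: those in which the same pattern of bonds between the same elements forms, breaks and changes in order. The reactant `[CH3:7][C@H:1]1N(C)[C:3]1(C)[CH3:8]` is a tetramethyl-substituted aziridine, a three-membered ring of nitrogen, C1 and C3. The ring nitrogen carries a methyl group. C1 carries one hydrogen and the methyl carbon C7, and it is the one stereocentre as drawn. C3 carries two methyl groups: C8 and an unlabelled one that stands on none of the lists of changing bonds. The two hydrogens that leave are H7 on C7 and H8 on C8, so they come from methyl groups on different ring carbons. The chain H7, C7, C1, C3, C8, H8 contains six atoms, and at the saddle point these reacting atoms form a ring of six atoms. Of the three ring bonds, C1-C3 breaks; the two bonds from nitrogen to C1 and to C3 remain. The products are `[CH2:7]=[CH:1]N(C)[C:3](=[CH2:8])C` and dihydrogen, `[H][H]`, and neither these nor the reactant bear a formal charge. C7-C1 rises to a double bond, and C3-C8 rises to a double bond. The open-chain amine has lost the three-membered ring and the stereocentre. Its nitrogen now bears the methyl group, a vinyl group built from C1 and C7, and an alkenyl group in which C3 keeps the unlabelled methyl group and C8 is the methylene end. H8 and H7 are joined in the separate dihydrogen molecule. Barriers from the minimum at the reactant end of the path, in electronic energy, in the gas phase, on geometries optimised at B3LYP-D3(BJ)/def2-SVP. This step's barrier is 77.5 kcal/mol at M06-2X/def2-TZVP and 77.5 kcal/mol at ωB97M-V/def2-TZVP: it moves by 0.0 kcal/mol. Eight of ten of the 35 steps of its class computed alike show a move between -0.7 kcal/mol and +2.0 kcal/mol, with a median of +1.0 kcal/mol: this step lies inside that span. The barrier at M06-2X/def2-TZVP with the class's median added came within 1.7 kcal/mol of the barrier at ωB97M-V/def2-TZVP in eight of ten or more of these steps: allow for as much on a next step of the class. On this step itself 77.5 kcal/mol with the median added gives 78.5 kcal/mol, 1.0 kcal/mol from the 77.5 kcal/mol at ωB97M-V/def2-TZVP: within that allowance; with nothing added the two barriers lie 0.0 kcal/mol apart; this step is one of the 35 steps counted.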